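Question: for the step `C[C:9]1=[CH:7][CH2:5][S:6](=O)(=O)[CH2:10][CH:4]=[C:1]1c1ccoc1>>C/[C:9]([CH:7]=[CH2:5])=[C:1](\c1ccoc1)[CH:4]=[CH2:10].O=[S:6]=O`, what barrier does each level of theory give, and how far does the number differ from level to level?

In the seven-membered ring of the reactant, S6 carries two oxygens and is bonded to the methylene carbons C5 and C10. C7 stands next to C5 and C4 stands next to C10, each with one hydrogen. C9 bears a methyl group and C1 bears a furan ring, and these two substituted carbons are bonded to each other. Two bonds break: C5-S6 and C10-S6. C5-C7 rises to a double bond, as do C4-C10 and C9-C1. C7-C9 drops to a single bond, and so does C1-C4.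

The step drawn here, read from left to right, is a cheletropic loss of sulfur dioxide from a 2,7-dihydrothiepine 1,1-dioxide to a hexa-1,3,5-triene whose middle double bond is cis along the chain. In the triene that forms, the chain runs cis through the middle double bond, so the two other groups on that bond, one of them a methyl group, stand cis to each other; whether the bond is labelled E or Z depends only on the priority ranks of its groups.

The saddle point and the minima on both sides were optimised at B3LYP-D3(BJ)/def2-SVP, and every other level is a single point on those geometries. What does going to each of these levels do to the barrier? How high is the barrier at each one? And what is the reaction energy at each? For all that comes, barriers are counted from the reactant at its lowest located minimum; unless something else is named they are given in electronic energy, in the gas phase, at B3LYP-D3(BJ)/def2-SVP.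

Take the single points one at a time. Set against B3LYP-D3(BJ)/def2-SVP, B3LYP/def2-SVP//B3LYP-D3(BJ)/def2-SVP lowers the barrier, counted from the reactant at its lowest located minimum, by 1.5 kcal/mol, both in electronic energy in the gas phase. Next, set against B3LYP-D3(BJ)/def2-SVP, M06-2X/6-311+G(d,p)//B3LYP-D3(BJ)/def2-SVP raises the barrier, counted from the reactant at its lowest located minimum, by 10.6 kcal/mol, both in electronic energy in the gas phase. Then, set against B3LYP-D3(BJ)/def2-SVP, PBE0-D3(BJ)/def2-TZVP//B3LYP-D3(BJ)/def2-SVP raises the barrier, counted from the reactant at its lowest located minimum, by 13.9 kcal/mol, both in electronic energy in the gas phase. At the next single point, set against B3LYP-D3(BJ)/def2-SVP, ωB97M-V/def2-TZVP//B3LYP-D3(BJ)/def2-SVP raises the barrier, counted from the reactant at its lowest located minimum, by 17.3 kcal/mol, both in electronic energy in the gas phase. And for the remaining one, set against B3LYP-D3(BJ)/def2-SVP, ωB97X-D/def2-SVP//B3LYP-D3(BJ)/def2-SVP raises the barrier, counted from the reactant at its lowest located minimum, by 10.8 kcal/mol, both in electronic energy in the gas phase.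

Now the barriers themselves. With the saddle point and the minima on both sides kept as optimised at B3LYP-D3(BJ)/def2-SVP, the barrier in electronic energy above the reactant at its lowest located minimum in the gas phase comes to 22.2 kcal/mol at B3LYP-D3(BJ)/def2-SVP, 20.7 kcal/mol at B3LYP/def2-SVP, 32.8 kcal/mol at M06-2X/6-311+G(d,p), 36.1 kcal/mol at PBE0-D3(BJ)/def2-TZVP, 39.5 kcal/mol at ωB97M-V/def2-TZVP and 33.0 kcal/mol at ωB97X-D/def2-SVP.

What of the reaction energy, in the same order of levels? The calculation finds a reaction energy in electronic energy between the separate, relaxed molecules of the two sides at B3LYP-D3(BJ)/def2-SVP in the gas phase that comes to 16.8 kcal/mol, and a reaction energy in electronic energy between the separate, relaxed molecules of the two sides at B3LYP/def2-SVP//B3LYP-D3(BJ)/def2-SVP in the gas phase that comes to 8.3 kcal/mol. Next stand a reaction energy in electronic energy between the separate, relaxed molecules of the two sides at M06-2X/6-311+G(d,p)//B3LYP-D3(BJ)/def2-SVP in the gas phase that comes to 21.8 kcal/mol and a reaction energy in electronic energy between the separate, relaxed molecules of the two sides at PBE0-D3(BJ)/def2-TZVP//B3LYP-D3(BJ)/def2-SVP in the gas phase that comes to 31.6 kcal/mol. Then come a reaction energy in electronic energy between the separate, relaxed molecules of the two sides at ωB97M-V/def2-TZVP//B3LYP-D3(BJ)/def2-SVP in the gas phase that comes to 24.3 kcal/mol and a reaction energy in electronic energy between the separate, relaxed molecules of the two sides at ωB97X-D/def2-SVP//B3LYP-D3(BJ)/def2-SVP in the gas phase that comes to 20.6 kcal/mol.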